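Take `C[S:6][O:1][C:2](C)(C)[C:8]#[C:5]C(F)F>>C[S@@:6](=[O:1])[C:5](C(F)F)=[C:8]=[C:2](C)C`: C5-S6 has to be made and C2-O1 has to be broken. As drawn, from left to right, this step is a [2,3]-sigmatropic rearrangement of a propargylic sulfenate to an allenyl sulfoxide. In the drawing of the reactant, S6 is bonded to a methyl group and to O1, and O1 is bonded to C2, which carries two methyl groups and the alkyne carbon C8. C5, the other alkyne carbon, carries the difluoromethyl group. In the product, C5 is bonded to S6, the chain C5, C8, C2 is the allene, and S6 keeps its methyl group and O1. As drawn, O1-S6 rises to a double bond, C8-C2 rises to a double bond, and C5-C8 goes from triple to double. At the transition state the reacting atoms form a ring of five atoms.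

What has to be known before anyone quotes a barrier for this step? Which kind of energy is meant? From which starting point is the count made? How far does the number move with each choice?

Unless something else is named, an energy here is an electronic energy at ωB97M-V/def2-TZVP on geometries from B3LYP-D3(BJ)/def2-SVP in the gas phase and a barrier is counted from the reactant at its lowest located minimum. On that footing the calculation gives the step a barrier of 15.1 kcal/mol in electronic energy above the reactant at its lowest located minimum at ωB97M-V/def2-TZVP//B3LYP-D3(BJ)/def2-SVP in the gas phase.

What happens once vibrations are counted? Zero-point energy is the vibrational energy that a molecule keeps even in its lowest vibrational state. With it the step has a barrier of 13.9 kcal/mol in electronic energy with zero-point energy above the reactant at its lowest located minimum at ωB97M-V/def2-TZVP//B3LYP-D3(BJ)/def2-SVP in the gas phase. At B3LYP-D3(BJ)/def2-SVP in the gas phase, electronic energy with zero-point energy in place of electronic energy lowers the barrier, counted from the reactant at its lowest located minimum, by 1.2 kcal/mol.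

Enthalpy comes next, with a barrier of 13.6 kcal/mol in enthalpy above the reactant at its lowest located minimum at ωB97M-V/def2-TZVP//B3LYP-D3(BJ)/def2-SVP in the gas phase. At B3LYP-D3(BJ)/def2-SVP in the gas phase, enthalpy in place of electronic energy lowers the barrier, counted from the reactant at its lowest located minimum, by 1.5 kcal/mol.

And free energy? The step then carries a barrier of 15.1 kcal/mol in free energy (harmonic, 1 atm) above the reactant at its lowest located minimum at ωB97M-V/def2-TZVP//B3LYP-D3(BJ)/def2-SVP in the gas phase. At B3LYP-D3(BJ)/def2-SVP in the gas phase, free energy (harmonic, 1 atm) in place of electronic energy moves the barrier, counted from the reactant at its lowest located minimum, by 0.0 kcal/mol: the two values count as about the same.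

What does the treatment of the low modes change? Here the calculation reports a barrier of 14.5 kcal/mol in free energy (low modes after Grimme, 1 atm) above the reactant at its lowest located minimum at ωB97M-V/def2-TZVP//B3LYP-D3(BJ)/def2-SVP in the gas phase. At B3LYP-D3(BJ)/def2-SVP in the gas phase, free energy (low modes after Grimme, 1 atm) in place of electronic energy moves the barrier, counted from the reactant at its lowest located minimum, by 0.6 kcal/mol: the two values count as about the same.

The standard state is the remaining question. The change of standard state brings a barrier of 15.1 kcal/mol in free energy (harmonic, 1 M) above the reactant at its lowest located minimum at ωB97M-V/def2-TZVP//B3LYP-D3(BJ)/def2-SVP in the gas phase. At B3LYP-D3(BJ)/def2-SVP in the gas phase, free energy (harmonic, 1 M) in place of electronic energy moves the barrier, counted from the reactant at its lowest located minimum, by 0.0 kcal/mol: the two values count as about the same. The same change with the other treatment of the low modes brings a barrier of 14.5 kcal/mol in free energy (low modes after Grimme, 1 M) above the reactant at its lowest located minimum at ωB97M-V/def2-TZVP//B3LYP-D3(BJ)/def2-SVP in the gas phase. At B3LYP-D3(BJ)/def2-SVP in the gas phase, free energy (low modes after Grimme, 1 M) in place of electronic energy moves the barrier, counted from the reactant at its lowest located minimum, by 0.6 kcal/mol: the two values count as about the same.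

From where else can the count start? A second starting point stands at the end of the path itself, and from it the calculation has a barrier of 15.1 kcal/mol in electronic energy above the minimum at the reactant end of the path at ωB97M-V/def2-TZVP//B3LYP-D3(BJ)/def2-SVP in the gas phase.

Where does the step lead? The path ends with a reaction energy of 3.4 kcal/mol in electronic energy between the minima at the two ends of the path at B3LYP-D3(BJ)/def2-SVP in the gas phase. It also shows a reaction energy of -4.9 kcal/mol in electronic energy between the minima at the two ends of the path at ωB97M-V/def2-TZVP//B3LYP-D3(BJ)/def2-SVP in the gas phase.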